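The question is how high the barrier of this step stands and how far that number differs from one level of theory to another.

The step as drawn is `N#Cc1ccc([N:9]=[N+:1]=[N-:6])cc1.C1C[CH:3]=[CH:2]O1>>N#Cc1ccc([N:9]2[N:1]=[N:6][C@H:3]3CCO[C@@H:2]23)cc1`. On the left, the azide chain runs N9, N1, N6. N9 is bonded to a benzene ring that carries a cyano group in the para position, N1 bears the formal positive charge and the terminal N6 bears the formal negative charge. In the partner, C2 and C3 are the two alkene carbons of a five-membered ring: C2 carries the ring oxygen and C3 carries a ring methylene group. Two bonds form, N9-C2 and N6-C3. As drawn, N9-N1 drops to a single bond, and C2-C3 drops to a single bond. As drawn, from left to right, this step is a 1,3-dipolar cycloaddition of an azide to an alkene.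

The saddle point and the minima on both sides were optimised at B3LYP-D3(BJ)/def2-SVP. Every other level is a single point on those geometries. What does each of these levels do to the barrier, and how high is the barrier at each?

Here the level is B3LYP-D3(BJ)/def2-SVP in the gas phase, energies are told in electronic energy and a barrier is measured from the separated molecules, save where something else is named.

The shifts come next. Starting with the level that shares its functional with the geometry's own, with B3LYP-D3(BJ)/def2-SVP as the reference, B3LYP-D3(BJ)/def2-TZVP//B3LYP-D3(BJ)/def2-SVP gives a barrier, counted from the separated molecules, that is 3.7 kcal/mol higher, in electronic energy in the gas phase. Turning to the second functional, on the basis set of the geometry's own level, with B3LYP-D3(BJ)/def2-SVP as the reference, ωB97X-D/def2-SVP//B3LYP-D3(BJ)/def2-SVP gives a barrier, counted from the separated molecules, that is 4.6 kcal/mol higher, in electronic energy in the gas phase. With a third basis set on that second functional, with B3LYP-D3(BJ)/def2-SVP as the reference, ωB97X-D/6-311+G(d,p)//B3LYP-D3(BJ)/def2-SVP gives a barrier, counted from the separated molecules, that is 5.6 kcal/mol higher, in electronic energy in the gas phase.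

Now the barriers themselves, beginning where the geometry was found. The azide and the alkene face a barrier of 7.7 kcal/mol in electronic energy above the separated molecules at B3LYP-D3(BJ)/def2-SVP in the gas phase. Next comes a barrier of 11.4 kcal/mol in electronic energy above the separated molecules at B3LYP-D3(BJ)/def2-TZVP//B3LYP-D3(BJ)/def2-SVP in the gas phase. The second functional gives a barrier of 12.3 kcal/mol in electronic energy above the separated molecules at ωB97X-D/def2-SVP//B3LYP-D3(BJ)/def2-SVP in the gas phase. The last single point gives a barrier of 13.3 kcal/mol in electronic energy above the separated molecules at ωB97X-D/6-311+G(d,p)//B3LYP-D3(BJ)/def2-SVP in the gas phase.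

What separates the two sides of the step at these levels? The calculation starts from a reaction energy of -35.5 kcal/mol in electronic energy between the separate, relaxed molecules of the two sides at B3LYP-D3(BJ)/def2-SVP in the gas phase. Next comes a reaction energy of -28.6 kcal/mol in electronic energy between the separate, relaxed molecules of the two sides at B3LYP-D3(BJ)/def2-TZVP//B3LYP-D3(BJ)/def2-SVP in the gas phase. The second functional yields a reaction energy of -42.2 kcal/mol in electronic energy between the separate, relaxed molecules of the two sides at ωB97X-D/def2-SVP//B3LYP-D3(BJ)/def2-SVP in the gas phase. The last single point yields a reaction energy of -38.7 kcal/mol in electronic energy between the separate, relaxed molecules of the two sides at ωB97X-D/6-311+G(d,p)//B3LYP-D3(BJ)/def2-SVP in the gas phase.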